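`O[CH:3]=[O:9].O[CH:7]=[O:8]`

We start by drawing the ring of four atoms in which everything happens at the saddle point: C3, O9, C7, O8. Two molecules of `O=CO` meet here, and we label them `O[CH:3]=[O:9]` and `O[CH:7]=[O:8]`. Each brings a carbonyl group, and each carbonyl carbon also bears a hydroxyl group and a hydrogen. The carbonyl oxygen of one molecule goes to the carbonyl carbon of the other, and the same happens the other way round. C3-O8 forms. O9-C7 forms. Inside each molecule, C3-O9 drops to a single bond, and C7-O8 drops to a single bond. What we end with is `O[C@H:3]1[O:9][C@@H:7](O)[O:8]1`, with a hydroxyl group on each of the two ring carbons.

The geometries on our board come from B3LYP-D3(BJ)/def2-SVP; the other levels are single points on them. How high is the climb to this saddle point? How does the number move when we change the level? What does the dispersion term do? Here we fix our convention: what follows is electronic energy at B3LYP-D3(BJ)/def2-SVP in the gas phase wherever nothing else is named, with each barrier counted from the separated molecules.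

We take the dispersion term to begin with: at B3LYP-D3(BJ)/def2-SVP, in electronic energy, the D3(BJ) dispersion term lowers the barrier, counted from the separated molecules, by 2.5 kcal/mol. Next we leave this level for another name on our list: going from B3LYP-D3(BJ)/def2-SVP to M06-2X/def2-TZVP//B3LYP-D3(BJ)/def2-SVP, in electronic energy in the gas phase, moves the barrier, counted from the separated molecules, by 0.2 kcal/mol, which counts as about the same. Then comes the remaining level: going from B3LYP-D3(BJ)/def2-SVP to ωB97M-V/def2-TZVP//B3LYP-D3(BJ)/def2-SVP, in electronic energy in the gas phase, moves the barrier, counted from the separated molecules, by 0.6 kcal/mol, which counts as about the same.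

Now we write the barriers themselves beside the drawing, and the calculation gives them as a set: keeping the structures of the saddle point and of the minima on both sides as B3LYP-D3(BJ)/def2-SVP gave them, the barrier in electronic energy above the separated molecules in the gas phase is 40.5 kcal/mol at B3LYP-D3(BJ)/def2-SVP, 43.0 kcal/mol at B3LYP/def2-SVP, 40.3 kcal/mol at M06-2X/def2-TZVP and 39.9 kcal/mol at ωB97M-V/def2-TZVP.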